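The alkyne `C[C:2]#[C:8]c1ccco1` has a methyl group on C2 and a furan ring on C8, joined by the triple bond C8-C2. Its partner in the first reaction is the azide `C[Si](C)(C)[N:6]=[N+:4]=[N-:7]`, a chain of three nitrogens running N6, N4, N7, with a trimethylsilyl group on N6. The terminal nitrogen N7 carries no group.

Two bonds form in the drawn reaction `C[Si](C)(C)[N:6]=[N+:4]=[N-:7].C[C:2]#[C:8]c1ccco1>>C[Si](C)(C)[n:6]1[n:4][n:7][c:2](C)[c:8]1-c1ccco1`: N6-C8 and N7-C2. The product `Cc1nnn([Si](C)(C)C)c1-c1ccco1` has a new ring of five atoms, three of them nitrogen.

The second reaction uses the same alkyne and changes one thing. The azide is now `CS(=O)(=O)[N:6]=[N+:4]=[N-:7]`, with a methylsulfonyl group on N6, and the product is `C[c:2]1[n:7][n:4][n:6](S(C)(=O)=O)[c:8]1-c1ccco1`. The group that varies stands directly on an atom that gains a bond. That atom bonds to C8, the carbon with the furan ring.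

What should this one change do to the barrier? The forecaster reasoned that the furan ring pushes density into the triple bond. It reasoned that C2 would then be the nucleophilic end. A methylsulfonyl group on N6 was thought to lower the accepting orbital of the azide and make N7 electrophilic. The forecaster expected a well matched pair from this. A trimethylsilyl group should leave the azide comparatively rich in electrons and give no good match with the alkyne. The forecaster expected the methylsulfonyl member to have the lower barrier and estimated the gap.

The setting, unless another is named: electronic energy, ωB97M-V/def2-TZVP//B3LYP-D3(BJ)/def2-SVP, the gas phase, with a barrier measured from the separated molecules. On the order of the two members, the blind forecast that the methylsulfonyl member would have the lower barrier holds: the barrier in electronic energy above the separated molecules at ωB97M-V/def2-TZVP//B3LYP-D3(BJ)/def2-SVP in the gas phase for the methylsulfonyl member, 20.4 kcal/mol, is lower than that for the trimethylsilyl member, 21.5 kcal/mol. The blind forecast of 5.0 kcal/mol for the gap by which the methylsulfonyl member would lie below the other, both barriers taken in electronic energy above the separated molecules at ωB97M-V/def2-TZVP//B3LYP-D3(BJ)/def2-SVP in the gas phase, came out 3.9 kcal/mol too large. Read from one member to the other, the barrier in electronic energy above the separated molecules at ωB97M-V/def2-TZVP//B3LYP-D3(BJ)/def2-SVP in the gas phase of the methylsulfonyl member lies 1.1 kcal/mol below that of the trimethylsilyl member.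

What do the two transition states look like? By bond order is meant the Wiberg bond order in the IAO basis, at B3LYP-D3(BJ)/def2-SVP. The transition state is early in both members.

The group stands on N6, so the bond to ask about next is the one that atom makes. How far has N6-C8 come? N6-C8 has made 22% of its change in bond order at the transition state of the trimethylsilyl member, and N6-C8 has made 17% of its change in bond order at the transition state of the methylsulfonyl member.

The other new bond is N7-C2, at the terminal nitrogen. What do the shares of change look like across the pair? The two members are about the same in the mean share of their change in bond order that the two forming bonds have made and the share of its change in bond order that N7-C2 has made, all at the transition state.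

How do the two new bonds stand against each other? N7-C2 and N6-C8 are about equally far along at the transition state of the trimethylsilyl member. Across the pair, the synchronicity at the transition state of the methylsulfonyl member, 0.77, is smaller than that at the transition state of the trimethylsilyl member, 0.94.

Where does the step end? For the two products, the reaction energy in electronic energy between the separate, relaxed molecules of the two sides at ωB97M-V/def2-TZVP//B3LYP-D3(BJ)/def2-SVP in the gas phase for the methylsulfonyl member, -63.0 kcal/mol, is higher than that for the trimethylsilyl member, -66.2 kcal/mol.

One question remains: what do the barriers look like at the level of the geometries? There, the barrier in electronic energy above the separated molecules at B3LYP-D3(BJ)/def2-SVP in the gas phase for the methylsulfonyl member, 13.1 kcal/mol, is lower than that for the trimethylsilyl member, 15.5 kcal/mol.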